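Which number is the barrier of this step, when several can be quoted for one and the same saddle point?

Start with what is drawn. In `CC[N+:2](=[CH2:6])[O-:1]` an ethyl group sits on N2, which also carries O1 and the bare methylene end C6. In `c1cncc(C[C:9]#[CH:5])c1` C5 is the terminal carbon of the triple bond, and C9 carries a methylene group leading to the pyridine ring. The two join to give `CC[N:2]1[CH2:6][C:9](Cc2cccnc2)=[CH:5][O:1]1`, where C6-C9 and O1-C5 are new bonds in a ring of five atoms.

As drawn, from left to right, this step is a 1,3-dipolar cycloaddition of a nitrone to an alkyne.

The forecaster reasoned that the methylene group would cut the pyridine ring off from the triple bond. It thought that joining C6 to the substituted carbon C9 would cost a small price and earn little electronic help. It expected this path to be somewhat harder than the other orientation. The forecaster also reasoned that trading two pi bonds for two sigma bonds would release a great deal of energy.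

Now for the convention. What follows is electronic energy at ωB97M-V/def2-TZVP on geometries from B3LYP-D3(BJ)/def2-SVP in the gas phase, with each barrier counted from the separated molecules, wherever nothing else is named.

The climb to the saddle point comes out as a 12.5 kcal/mol barrier in electronic energy above the separated molecules at ωB97M-V/def2-TZVP//B3LYP-D3(BJ)/def2-SVP in the gas phase. The blind forecast of 17.0 kcal/mol for the barrier in electronic energy above the separated molecules at ωB97M-V/def2-TZVP//B3LYP-D3(BJ)/def2-SVP in the gas phase came out 4.5 kcal/mol too high.

Now go through the kinds of energy. Zero-point energy comes first, with a 14.0 kcal/mol barrier in electronic energy with zero-point energy above the separated molecules at ωB97M-V/def2-TZVP//B3LYP-D3(BJ)/def2-SVP in the gas phase. The next quantity is the heat that the molecules take up on their way to the saddle point at constant pressure. Enthalpy brings a 13.4 kcal/mol barrier in enthalpy above the separated molecules at ωB97M-V/def2-TZVP//B3LYP-D3(BJ)/def2-SVP in the gas phase. The harmonic treatment of free energy brings a 27.2 kcal/mol barrier in free energy (harmonic, 1 atm) above the separated molecules at ωB97M-V/def2-TZVP//B3LYP-D3(BJ)/def2-SVP in the gas phase. Treating the low modes after Grimme gives a 27.9 kcal/mol barrier in free energy (low modes after Grimme, 1 atm) above the separated molecules at ωB97M-V/def2-TZVP//B3LYP-D3(BJ)/def2-SVP in the gas phase. Changing the standard state leads to a 25.3 kcal/mol barrier in free energy (harmonic, 1 M) above the separated molecules at ωB97M-V/def2-TZVP//B3LYP-D3(BJ)/def2-SVP in the gas phase. With the low modes after Grimme at that standard state, the count stands at a 26.0 kcal/mol barrier in free energy (low modes after Grimme, 1 M) above the separated molecules at ωB97M-V/def2-TZVP//B3LYP-D3(BJ)/def2-SVP in the gas phase.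

So far every count began at the separated molecules. The minimum at the reactant end of the path is a second starting point, the complex of the two partners. Counted from there, the step has an 18.2 kcal/mol barrier in electronic energy above the complex of the two partners at ωB97M-V/def2-TZVP//B3LYP-D3(BJ)/def2-SVP in the gas phase. Free energy from that start gives a 23.3 kcal/mol barrier in free energy (harmonic, 1 M) above the complex of the two partners at ωB97M-V/def2-TZVP//B3LYP-D3(BJ)/def2-SVP in the gas phase.

How far apart do the two zeros lie? Counted from the complex of the two partners the barrier in electronic energy at B3LYP-D3(BJ)/def2-SVP in the gas phase is 7.0 kcal/mol higher than counted from the separated molecules. Keep basis-set superposition in mind: with a double-zeta basis, partners that sit close use each other's basis functions, so the complex and the saddle point both come out a few kcal/mol too low relative to the separated molecules.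

Last comes where the step leads. The path ends with a reaction energy of -44.5 kcal/mol in electronic energy between the minima at the two ends of the path at ωB97M-V/def2-TZVP//B3LYP-D3(BJ)/def2-SVP in the gas phase. The same path shows a reaction energy of -43.1 kcal/mol in electronic energy between the minima at the two ends of the path at B3LYP-D3(BJ)/def2-SVP in the gas phase. The step also has a reaction energy of -51.1 kcal/mol in electronic energy between the separate, relaxed molecules of the two sides at ωB97M-V/def2-TZVP//B3LYP-D3(BJ)/def2-SVP in the gas phase. The blind forecast of -45.0 kcal/mol for the reaction energy in electronic energy between the separate, relaxed molecules of the two sides at ωB97M-V/def2-TZVP//B3LYP-D3(BJ)/def2-SVP in the gas phase came out 6.1 kcal/mol too high.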